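`C=[C:6]1[O:9][C:7](=O)[C@:3]1(C)c1ccco1`

A methyl group and a furan ring sit on C3 in the reaction `C=[C:6]1[O:9][C:7](=O)[C@:3]1(C)c1ccco1>>C=[C:6]=[O:9].C[C:3](c1ccco1)=[C:7]=O`. The step drawn here, read from left to right, is a [2+2] cycloreversion of a 4-alkylidene beta-lactone to two ketenes. The furan ring is bound to C3 through the carbon next to its ring oxygen. C3 has two further neighbours, C6 and C7. C6 bears a methylene group through a carbon-carbon double bond, and C7 bears a carbonyl oxygen. O9 links C6 to C7. The lactone ring of the reactant has four members, three carbons and one oxygen. C3 is drawn as a stereocentre. Two bonds break, C3-C6 and C7-O9, and these lie opposite each other in the ring. Neither product holds a bond between atoms that were unbonded in the reactant. C6 and O9 leave as the parent ketene, where O9-C6 rises to a double bond and C6 stands between the methylene carbon and O9. The other product is a ketene in which C3-C7 rises to a double bond and C7 stands between C3 and its oxygen. In this product C3 is a doubly bound carbon and no longer a stereocentre. All energies are electronic energies in the gas phase; one set of geometries, optimised at B3LYP-D3(BJ)/def2-SVP, serves both levels; by reaction energy is meant the difference between the separate, relaxed molecules of the two sides. For this step the calculation gives a reaction energy of 25.6 kcal/mol at B3LYP-D3(BJ)/def2-SVP and of 19.1 kcal/mol at B3LYP-D3(BJ)/def2-TZVP: the reaction energy shifts by -6.5 kcal/mol. Among the 54 steps counted for this class, the same change of level shifts the reaction energy by -6.3 kcal/mol in the median, by -7.4 kcal/mol to -6.0 kcal/mol in eight of ten; among those counted, this step lies inside that span. Given a further step of the class, take 6.3 kcal/mol off its reaction energy at B3LYP-D3(BJ)/def2-SVP to estimate the one at B3LYP-D3(BJ)/def2-TZVP, give or take 1.1 kcal/mol, as far as that span reaches from the median; that margin is on the change of level alone. Worked on this step, 25.6 kcal/mol less 6.3 kcal/mol makes 19.3 kcal/mol, against 19.1 kcal/mol at B3LYP-D3(BJ)/def2-TZVP, a gap of 0.2 kcal/mol, inside the margin. B3LYP-D3(BJ)/def2-TZVP puts this step's reaction energy too low: on the same geometries ωB97M-V/def2-TZVP gives +27.1 kcal/mol.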